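The forecaster could see the two structures, the bonds that change, the level, the medium and what was asked. It could see no number of the calculation. I start where it started, with the step as drawn: `COC[C:9]1=[CH:2][CH:7]=[CH:1][C@H:5]1[SiH:6](C)C>>COC[C@:9]1([SiH:6](C)C)[CH:2]=[CH:7][CH:1]=[CH:5]1`.

I read the left side. The ring has five carbons: C9, C2, C7, C1 and C5. C5 is the saturated one. It carries a hydrogen and the dimethylsilyl group, through Si6. C9 is the neighbour of C5 and carries the methoxymethyl group. The double bonds are C9-C2 and C7-C1. Now the right side. Si6 stands on C9, and C9 is saturated and holds both groups. C5 is part of the diene. So Si6-C5 breaks and Si6-C9 forms. C5-C1 and C2-C7 rise to double bonds. C9-C2 and C7-C1 drop to single bonds.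

The step drawn here, read from left to right, is a [1,5]-sigmatropic shift of a silyl group around a cyclopentadiene ring.

Next, the forecaster's line of thought, step by step. The forecaster reasoned that a large and soft silicon atom with low-lying accepting orbitals would migrate easily. It argued that C9 would become a quaternary carbon carrying both groups. It reasoned that the diene would lose an alkyl substituent. It expected the product to lie somewhat above the reactant. The forecaster concluded that this climb would raise the barrier over that of a symmetric shift. For the geometry, it expected both partial bonds to be stretched beyond a normal silicon-carbon single bond. It reasoned that the methoxymethyl group on C9 would leave Si6-C9 a little longer than Si6-C5. The forecaster pictured silicon bridging C5 and C9 roughly symmetrically. It judged the transition state central.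

Now I open the calculation. I begin with the motion itself. The path has a single stage. The transition state has a single imaginary frequency of 262i cm-1. Si6-C9 makes up 55% of the stretching of the two forming and breaking bonds in the imaginary mode. Si6-C5 makes up 45% of the stretching of the two forming and breaking bonds in the imaginary mode.

I take the breaking bond. I start from Si6-C5 measuring 1.94 Å at the reactant end of the path. Then I look at Si6-C5 measuring 2.16 Å at the transition state. The forecast of 2.25 Å for Si6-C5 is 0.09 Å longer than the calculated value and counts as a hit.

The forming bond is my next stop. The optimised structure has Si6-C9 measuring 2.24 Å. The forecast of 2.32 Å for Si6-C9 is 0.08 Å longer than the calculated value and counts as a hit. The path ends with Si6-C9 measuring 1.96 Å at the product end of the path.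

How far have the bonds come? Charges are IAO charges and bond orders are Wiberg bond orders in the IAO basis, at B3LYP-D3(BJ)/def2-SVP. For the silicon bonds I read a bond order of 0.34 for Si6-C9 at the transition state and a bond order of 0.43 for Si6-C5. I go round the ring. Two of the ring bonds drawn single on the left show a bond order of 1.31 for C5-C1 and a bond order of 1.41 for C2-C7. The two drawn double there show a bond order of 1.36 for C9-C2 and a bond order of 1.48 for C7-C1.

I check the charges atom by atom. The calculation has a charge of -0.36 e on C5 at the reactant end of the path and a charge of -0.25 e on C5 at the transition state. For the destination carbon it has a charge of -0.01 e on C9 at the reactant end of the path and a charge of -0.08 e on C9 at the transition state. Silicon carries a charge of 0.97 e on Si6 at the reactant end of the path and a charge of 0.99 e on Si6 at the transition state.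

Now I turn the bond orders into progress. Si6-C9 has covered 44% of the way to its product bond order. Si6-C5 has covered 46% of the way to its product bond order. Si6-C5 and Si6-C9 are about equally far along at the transition state. The calculation also yields a synchronicity of 0.98 at the transition state. On average the two forming and breaking bonds stand at 45% of their change in bond order at the transition state. The blind forecast that the transition state would be central holds: the transition state is central.

That leaves the energies. Unless something else is named, an energy here is a free energy (low modes after Grimme, 1 atm) at M06-2X/def2-TZVP on geometries from B3LYP-D3(BJ)/def2-SVP in the gas phase, and a barrier is counted from the minimum at the reactant end of the path. Between the two ends I find a 2.1 kcal/mol reaction energy in free energy (low modes after Grimme, 1 atm) between the minima at the two ends of the path at M06-2X/def2-TZVP//B3LYP-D3(BJ)/def2-SVP in the gas phase. I test the medium once. Going from the gas phase to the SMD (solvation model based on density) continuum model of acetonitrile at B3LYP-D3(BJ)/def2-SVP, in electronic energy, moves the barrier, counted from the reactant at its lowest located minimum, by 0.6 kcal/mol, which counts as about the same. Now the climb itself, level by level. The barrier in free energy (low modes after Grimme, 1 atm) above the minimum at the reactant end of the path in the gas phase, always with the saddle point and the minima on both sides as optimised at B3LYP-D3(BJ)/def2-SVP, comes to 15.3 kcal/mol at B3LYP-D3(BJ)/def2-SVP, 16.2 kcal/mol at B3LYP/6-31G(d), 15.6 kcal/mol at B3LYP-D3(BJ)/def2-TZVP, 13.2 kcal/mol at ωB97M-V/def2-TZVP and 11.9 kcal/mol at M06-2X/def2-TZVP. The blind forecast of 16.0 kcal/mol for the barrier in free energy (low modes after Grimme, 1 atm) above the minimum at the reactant end of the path at M06-2X/def2-TZVP//B3LYP-D3(BJ)/def2-SVP in the gas phase lies 4.1 kcal/mol over the calculated value.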